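In `C[C-:2]=[N+:4]=[CH:6][C:5](C)(O)[C:1]#N>>C/[C:2]([C:1]#N)=[N:4]/[CH:6]=[C:5](/C)O` one bond has to be made, C2-C1, and one has to be broken, C5-C1. This step is classed by the bonds that change in it: a carbon-carbon bond forms, a carbon-carbon bond breaks, a carbon-carbon single bond becomes a double bond and a carbon-nitrogen double bond becomes a single bond; the other members are steps that start from one molecule, taken from a public data set and computed anew, that share this pattern. In the steps of one class the same bonds change and the same ones share an atom; the members have at most 9 non-hydrogen atoms.

The reactant is an open chain with formal charges on two neighbouring atoms: minus on C2, plus on N4. Double bonds join C2 to N4 and N4 to C6, and N4 stands at the centre of this cumulated run of three atoms. C2 carries a methyl group besides its charge. C6 carries one hydrogen and a single bond to C5. C5 has four non-hydrogen neighbours: C6, a methyl group, a hydroxyl group and C1, the carbon of the cyano group. At the saddle point the reacting atoms form a ring of five atoms. In the product, which is free of formal charges, the cyano group stands on C2 beside the methyl group. C5-C6 rises to a double bond, and C6-N4 drops to a single bond. C5 now bears its methyl and hydroxyl groups on that new double bond, and N4 has two neighbours joined by one double and one single bond.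

Counted from the minimum at the reactant end of the path: electronic energies, gas phase, geometries from B3LYP-D3(BJ)/def2-SVP throughout. From B3LYP/def2-SVP to B3LYP-D3(BJ)/def2-SVP this step's barrier goes from 27.0 kcal/mol to 25.0 kcal/mol: by -2.0 kcal/mol. That move has a median of -1.3 kcal/mol in its class (38 steps computed alike) and runs from -2.1 kcal/mol to -0.4 kcal/mol in eight of ten: this step lies inside that span. Add the class's median to a barrier at B3LYP/def2-SVP: in eight of ten or more of these steps the sum lay within 0.9 kcal/mol of the barrier at B3LYP-D3(BJ)/def2-SVP; on a next step of the class allow for as much. This step itself: 27.0 kcal/mol at B3LYP/def2-SVP against 25.0 kcal/mol at B3LYP-D3(BJ)/def2-SVP, 2.0 kcal/mol apart; with the median added 25.7 kcal/mol, 0.7 kcal/mol apart: within the allowance. This step is itself among the 38 steps counted.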